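As drawn in `C[N:2](O)[O:8][CH:5](C)C>>C[N+:2](O)([O-:8])[CH:5](C)C`, N2 bears a methyl group, a hydroxyl group and O8, and O8 links N2 to C5, the branching carbon of an isopropyl group, which bears two methyl groups and one hydrogen. The bonds that change in this step: a carbon-nitrogen bond forms and a carbon-oxygen bond breaks; the members of its class, steps that start from one molecule, drawn from two public data sets and recomputed here, share this pattern. Membership goes by the changing bonds and by which of them share an atom, not by what else the molecule bears; the largest member has 10 non-hydrogen atoms. The reactant is a neutral open chain, with no ring and no formal charge on any atom. Its two oxygen atoms differ: the hydroxyl oxygen bears a hydrogen and ends a branch at N2, whereas O8 bears no hydrogen and stands between N2 and C5. The atoms that take part are three neighbours in a row, C5, O8 and N2, and the isopropyl group passes from O8 to N2 as a unit. C5-O8 breaks and C5-N2 forms, so C5 trades an oxygen neighbour for a nitrogen neighbour. At the saddle point C5, N2 and O8 form a ring of three atoms. New in the product is the C5-N2 bond: N2 now bears four groups, namely the isopropyl group, the methyl group, the hydroxyl group and O8, and it carries a formal positive charge, while O8 is bonded to N2 alone and carries a formal negative charge. Counted from the minimum at the reactant end of the path: electronic energies, gas phase, geometries from B3LYP-D3(BJ)/def2-SVP throughout. This step's barrier is 70.6 kcal/mol at M06-2X/def2-TZVP and 67.4 kcal/mol at ωB97M-V/def2-TZVP: it moves by -3.2 kcal/mol. Eight of ten of the 120 steps of its class computed alike show a move between -3.1 kcal/mol and -0.2 kcal/mol, with a median of -2.3 kcal/mol: this step lies under the lower end of that span. In eight of ten or more of these steps the class's median, added to the barrier at M06-2X/def2-TZVP, gave the barrier at ωB97M-V/def2-TZVP to within 2.1 kcal/mol: on a next step of the class computed alike allow for that much. If nothing is added, this step's barrier at M06-2X/def2-TZVP is 3.2 kcal/mol off the one at ωB97M-V/def2-TZVP; with the median added the sum reads 68.3 kcal/mol and misses by 0.9 kcal/mol: within the allowance; that allowance is the span's longer side from the median: a step can lie beyond the end nearer the median and within the allowance. The 120 steps counted include this step.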